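Picture the forecaster looking at the two structures for the first time. The forecaster thought at once of a cyclopentene ring that opens while a hydrogen moves across it. Here is the whole step with its labels: `C[C@@H:5]1[C@H](O)C=[CH:7][CH2:8]1>>C[CH2:5][C@H](O)C=[C:7]=[CH2:8]`.

Let us read the drawing before we listen any further. The reactant `C[C@H:5]1[CH2:8][CH:7]=C[C@H]1O` is a ring of five carbons that carries a methyl group on C5 and a hydroxyl group on the neighbouring carbon. C5-C8 is a ring bond, and it breaks. C7-H7, the bond from a carbon of the double bond to its hydrogen, breaks as well. C5-H7 forms. The open-chain product is `[CH2:8]=[C:7]=C[C@@H](O)[CH2:5]C`, in which C7 is the middle carbon and C8 the end carbon of two cumulated double bonds.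

How many atoms take part in the cycle of change? Four: C5, C8, C7 and H7. The forecaster reasoned that so small a ring of reacting atoms would be an uncomfortable arrangement. It reasoned that both bonds to be given up were strong ones, and that the new bonds would not pay the cost back. The forecaster expected some help from the opening of the five-membered ring and from the methyl group on C5. It thought that the hydroxyl group would be a spectator. From this the forecaster expected a very large barrier, of the size it thought usual for four-centre hydrogen shifts that also cleave a carbon-carbon bond.

And the look of the transition state? The forecaster reasoned that a step costing so much energy should have a late transition state. The ring bond should then be largely gone, and the hydrogen should be past the midpoint of its journey. For the two bonds to hydrogen, the forecaster guessed a stretched departing bond and a forming bond still somewhat longer than that.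

Now turn to the calculation, geometry before energy. Where does it put the atoms at the saddle point? The calculation gives 1.61 Å for C5-H7 and 1.51 Å for C7-H7 and 1.95 Å for C5-C8 at the transition state. For reference, the ring starts with C5-C8 at 1.55 Å at the reactant end of the path and C7-H7 at 1.09 Å. On the two bonds to hydrogen, C7-H7 at the transition state, 1.51 Å, is shorter than C5-H7, 1.61 Å.

Lengths are one way to follow a bond; you can also count electrons. A word on conventions: bond orders are Wiberg bond orders in the IAO basis and charges are IAO charges, at B3LYP-D3(BJ)/def2-SVP. By that count, C7-H7 stands at 82% of its change in bond order at the transition state, while C5-H7 stands at 12% of its change in bond order. For the ring bond, C5-C8 stands at 45% of its change in bond order. What about the hydrogen in flight? The calculation gives a charge of 0.13 e on H7 at the reactant end of the path and then a charge of 0.34 e on H7 at the transition state. Over the whole set, the three forming and breaking bonds have made 46% of their change in bond order on average. As for the course of the path, the path runs in one stage.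

Now you need the energies, and again a convention comes with them: energies are given in electronic energy at ωB97M-V/def2-TZVP//B3LYP-D3(BJ)/def2-SVP in the gas phase, unless something else is named, and a barrier is counted from the minimum at the reactant end of the path. How high is the climb? The calculation gives a 134.2 kcal/mol barrier in electronic energy above the minimum at the reactant end of the path at ωB97M-V/def2-TZVP//B3LYP-D3(BJ)/def2-SVP in the gas phase. Across the step it gives a reaction energy of 29.0 kcal/mol in electronic energy between the minima at the two ends of the path at ωB97M-V/def2-TZVP//B3LYP-D3(BJ)/def2-SVP in the gas phase.

That leaves the verdicts, item by item. On the forming bond to hydrogen: the blind forecast of 1.45 Å for C5-H7 at the transition state came out 0.16 Å too short. On the breaking bond to hydrogen: the forecast of 1.35 Å for C7-H7 came out 0.16 Å too short. On the position of the transition state: the blind forecast that the transition state would be late does not hold: this is a central transition state. On the barrier: the blind forecast of 78.0 kcal/mol for the barrier in electronic energy above the minimum at the reactant end of the path at ωB97M-V/def2-TZVP//B3LYP-D3(BJ)/def2-SVP in the gas phase came out 56.2 kcal/mol too low.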